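`CC(C)c1ccc(-[c:8]2[n:1][s:5][c:2](=O)[o:6]2)s1`

What has to be made and broken at C8, N1, S5, C2 and O6 in `CC(C)c1ccc(-[c:8]2[n:1][s:5][c:2](=O)[o:6]2)s1>>CC(C)c1ccc([C:8]#[N+:1][S-:5])s1.O=[C:2]=[O:6]`?

As drawn, from left to right, this step is a loss of carbon dioxide from a 1,3,4-oxathiazol-2-one to a nitrile sulfide.

C8-O6 and S5-C2 break, and no pair of atoms that stands apart in the reactant is joined on the product side. C8-N1 is drawn as a ring bond on the left and as a triple bond on the right, and C2-O6 rises to a double bond. The reactant `CC(C)c1ccc(-[c:8]2[n:1][s:5][c:2](=O)[o:6]2)s1` is built on a five-membered ring of two carbons, one nitrogen, one sulfur and one oxygen, with a thiophene ring attached to one of the carbons. Within the ring, C8 is bonded to N1 and O6, N1 to S5, and S5 and O6 to C2, which also carries the carbonyl oxygen. C8 bears the thiophene ring through the carbon next to the thiophene sulfur; the other carbon next to that sulfur bears an isopropyl group. On the right stand two separate molecules. In the open-chain nitrile sulfide `CC(C)c1ccc([C:8]#[N+:1][S-:5])s1`, N1 bears a formal positive charge and S5, at the end of the chain, a formal negative charge. The second molecule is carbon dioxide, `O=[C:2]=[O:6]`, with C2 at its centre between O6 and the former carbonyl oxygen.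

The energies are electronic, in the gas phase; the two levels differ in how the energy is computed, not in the structures: the geometries are those of B3LYP-D3(BJ)/def2-SVP; reaction energies are differences between the separate, relaxed molecules of the two sides.

This step's reaction energy is 13.3 kcal/mol at B3LYP-D3(BJ)/def2-SVP and 10.9 kcal/mol at B3LYP-D3(BJ)/def2-TZVP; the shift is -2.4 kcal/mol.

Within the class, over 261 counted steps, the shift has a median of -2.9 kcal/mol, eight of ten from -3.2 kcal/mol to -2.2 kcal/mol; among those counted, this step lies inside that span.

On a further step of the class, the estimate of the reaction energy at B3LYP-D3(BJ)/def2-TZVP is the value at B3LYP-D3(BJ)/def2-SVP less 2.9 kcal/mol, with a margin of 0.7 kcal/mol, as far as that span reaches from the median; what the margin covers is the shift's spread among the counted steps, not the error of either level.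

For this step the rule yields 13.3 kcal/mol less 2.9 kcal/mol, that is 10.4 kcal/mol; at B3LYP-D3(BJ)/def2-TZVP the calculation gives 10.9 kcal/mol; the difference, 0.5 kcal/mol, is inside the margin. With the geometries unchanged, a better level, ωB97M-V/def2-TZVP, gives this step a reaction energy of +21.8 kcal/mol.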